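`c1ccc(/[CH:8]=[CH:1]/[O:5][CH2:3][CH:6]=[CH2:2])cc1>>c1ccc([C@@H:8]([CH2:2][CH:6]=[CH2:3])[CH:1]=[O:5])cc1`

`N#C/[CH:8]=[CH:1]/[O:5][CH2:3][CH:6]=[CH2:2]>>N#C[C@H:8]([CH2:2][CH:6]=[CH2:3])[CH:1]=[O:5]`

One class holds both reactions shown: taken from left to right as drawn, either one is a Claisen-type [3,3]-sigmatropic rearrangement of an allyl vinyl or allyl aryl ether, sulfide or amine.

The single change between the two structures is the group on C8: a phenyl group in the phenyl member, a cyano group in the cyano member. On the left-hand side of each reaction stands an open-chain ether, in which O5 links C1 of a vinyl unit to C3 of an allyl unit; the vinyl unit carries its double bond between C8 and C1, the allyl unit its double bond between C6 and C2. On the right-hand side stands an aldehyde with C1 as its carbonyl carbon and O5 as its carbonyl oxygen, and with an allyl chain joined to C8 through C2. In both reactions the same bonds change. The bond C8-C2 forms, and O5-C3 breaks. C1-O5 rises to a double bond, and C3-C6 rises to a double bond. C8-C1 drops to a single bond, and C6-C2 drops to a single bond. On the left-hand side the changed group sits directly on C8, one of the two carbons of the vinyl double bond. On the right-hand side it sits on the same atom, which then bears the new bond to C2 and stands next to the carbonyl carbon C1.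

The four numbers rest on the structures optimised at B3LYP-D3(BJ)/def2-SVP; which member has the lower, that is the more negative, reaction energy is said only for differences above 1.0 kcal/mol; only the level changes; the reaction energies stay electronic and in the gas phase; either member's reaction energy is a difference between the reactant and the product, each at its lowest located minimum: right-hand side less left-hand side. The phenyl member has a reaction energy of -12.9 kcal/mol at M06-2X/def2-TZVP, the cyano member one of -9.3 kcal/mol: a difference of 3.6 kcal/mol, and the phenyl member lies lower. Taken at ωB97M-V/def2-TZVP, the reaction energy is -16.3 kcal/mol in the phenyl member's case and -12.2 kcal/mol in the cyano member's, so that the phenyl member lies 4.1 kcal/mol lower. The difference, the cyano member's reaction energy less the phenyl member's, is itself a reaction energy: that of a formal exchange, the cyano member's reaction run forwards and the phenyl member's run backwards. Between M06-2X/def2-TZVP and ωB97M-V/def2-TZVP the shifts in reaction energy are -3.4 kcal/mol for the phenyl member, -2.9 kcal/mol for the cyano member; with its sign, the difference is +3.6 kcal/mol before and +4.1 kcal/mol after the change, 0.5 kcal/mol apart. The count for this class covers 1,459 pairs built from 1,490 reactions: one reaction energy shifts by 2.6 kcal/mol and a pair's difference by 0.3 kcal/mol (median sizes); in eight pairs out of ten the difference changes by 0.5 kcal/mol at most; a lower member is named at M06-2X/def2-TZVP in 1,037 pairs; at ωB97M-V/def2-TZVP that member stays lower in 982, gives way in none, and the call is too close in 55; this pair is part of that count. In the case of one more pair from this class, estimate the difference at ωB97M-V/def2-TZVP by the one at M06-2X/def2-TZVP; eight times out of ten the two lie within 0.5 kcal/mol; the lower member stays the lower in 982 of 1,037 pairs that can be ranked; for a single reaction energy the median shift is 2.6 kcal/mol, two times the difference's 0.3 kcal/mol or more; the accuracy of either level is not what these counts test. Held against that rule, this pair's difference changes by 0.5 kcal/mol, within the rule's 0.5 kcal/mol; and the phenyl member keeps the lower reaction energy from M06-2X/def2-TZVP to ωB97M-V/def2-TZVP.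

How often such an estimate holds was counted on some computed cases of the class; for further cases it may hold less often.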